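Looking at `C1CO[C@H](C1)C1S[C@@H]2[C@@H](CC(N2C=1[C@@:4]([O-:7])(OC)[NH+:6]1CCCC1)=O)C(O)=O.c1cc[c:1](=[O:10])[nH:9]c1>>O1CCC[C@@H]1C1S[C@H]2N(C=1[C@@:4]([OH:7])(OC)[N:6]1CCCC1)C(C[C@H]2C(O)=O)=O.[OH:10][c:1]1cccc[n:9]1`, how large is the barrier, and how far have the moving hydrogens got at the saddle point?

The forecaster thought that the pyridone would work from both of its ends at once, with its ring nitrogen giving away one proton while its carbonyl oxygen would take up another. Now the drawing itself, atom by atom. On the left, C4 carries O7 with a negative charge and N6 with a positive charge, and H6 is bonded to N6. In the pyridone, H9 is bonded to N9, and O10 is double-bonded to C1. On the right, O7 bears the former H9, O10 bears the former H6, and O7 and N6 carry no formal charge. So two bonds form, O7-H9 and H6-O10, and two break, N6-H6 and N9-H9.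

What happens here is a proton relay via 2-pyridone that turns a zwitterionic tetrahedral adduct into the neutral one.

Now for the energy, as the forecaster pictured it. The forecaster reasoned that in the gas phase separated charges would be badly stabilised. The charged adduct should therefore be a high-lying, shallow minimum, and neutralising it should release much energy even after paying for what the forecaster mistook for the less favoured tautomer of the pyridone (in the gas phase the hydroxy form is in fact slightly the more stable). The forecaster assumed that the two molecules would lie close in strong contacts, with O7 pulling hard on H9 and H6 pointing at O10. It expected the heavy atoms to need only slight reorganisation. The forecaster concluded that such a step would have a low barrier.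

For the bonds, the forecaster reasoned that O7 would be the strongest base present and that the N9-H9 bond would be quite acidic. It expected H9 to move first and N9-H9 to be strongly stretched at the saddle point. O10 should then pull H6 off N6, and H6 should stay closer to N6 while O10 should stand within a short contact of it.

Now the calculation. A neural network potential named OrbMol v2 produced both energies and geometries. Gas-phase electronic energy is meant, counted from the starting minimum; in that minimum the molecules form one complex.

The energy of the step itself comes out as a reaction energy of -2.6 kcal/mol between the minima at either end, the products lying together as one complex. At this level, and between these complexes, the step releases less energy than the forecaster expected. For the height of the step, the calculation arrives at a barrier that comes to 4.0 kcal/mol. The blind forecast of 3.5 kcal/mol for the barrier turned out 0.5 kcal/mol too low. The barrier starts from one conformer and arrangement of the partners, and a lower one is not ruled out.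

Next, the distances. Take the pyridone's bond to H9, with N9-H9 measuring 1.05 Å at the start of the path and N9-H9 at 1.34 Å in the transition structure. The forecast of 1.30 Å for N9-H9 came out 0.04 Å too short. On the other side of H9 the optimised structures have O7-H9 measuring 1.15 Å at the saddle and O7-H9 at 0.99 Å in the path's last minimum.

Wiberg bond orders were computed with GFN2-xTB. Among the bonds to heavy atoms the saddle point shows a bond order of 1.14 for C4-O7 at the saddle point, a bond order of 0.82 for C4-N6 and a bond order of 1.39 for O10-C1. Around H9 it has a bond order of 0.37 for N9-H9 beside a bond order of 0.49 for O7-H9. Around H6 it has a bond order of 0.70 for N6-H6 beside a bond order of 0.18 for H6-O10.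

Now the hydrogen on N6, where the computed structures have an N6-H6 separation of 1.04 Å at the reactant end of the path and N6-H6 at 1.09 Å at the transition state. The remaining distance joins H6 to O10, with an H6-O10 length of 1.00 Å at the path's product end and H6-O10 at 1.51 Å at the saddle. The forecast of 1.40 Å for H6-O10 turned out 0.11 Å too short. The potential approximates ωB97M-V with def2-TZVPD. A fit to DFT on related steps lowered the energy of the saddle point by three tenths of a kcal/mol. Zero-point energy is left out of the electronic energies, while a hydrogen moves in this step.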